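Start with the drawings. The furan `CO[c:5]1[cH:4][cH:6]o[cH:1]1` carries a methoxy group on C5, and C1 and C6 are its two carbons next to the ring oxygen. Its partner is the aldehyde `[O:9]=[CH:7]Cc1c(F)c(F)c(F)c(F)c1F` in the pentafluorophenyl member and `[O:9]=[CH:7]CF` in the fluoro member. In both aldehydes, C7 is the carbonyl carbon, O9 is the carbonyl oxygen, and C7 carries a methylene carbon. What differs is the group on that methylene: a pentafluorophenyl ring or a single fluorine. You see that the change sits one carbon away from C7, on an atom that gains no bond.

Now the reaction itself, here for the pentafluorophenyl member: `CO[c:5]1[cH:4][cH:6]o[cH:1]1.Fc1c(F)c(F)c(C[CH:7]=[O:9])c(F)c1F>>CO[C:5]1=[CH:4][C@@H:6]2O[C@H:1]1[O:9][C@H:7]2Cc1c(F)c(F)c(F)c(F)c1F`. C6-C7 forms and C1-O9 forms, and the approach is exo in both members.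

What might you guess from these structures alone? The forecaster reasoned that the barrier would be governed by how well the aldehyde accepts electrons. The forecaster argued that a fluorine on the carbon attached to C7 would pull on the carbonyl through a single bond. It expected the methylene spacer to damp the pull of the pentafluorophenyl ring, even with five fluorines on that ring. It thought that contact between this ring and the furan would offset the weaker pull only in part. The forecaster concluded that the fluoro member would have the lower barrier, and it also guessed by how much.

What follows is electronic energy at ωB97M-V/def2-TZVP on geometries from B3LYP-D3(BJ)/def2-SVP in the gas phase, with each barrier counted from the separated molecules, wherever nothing else is named. The blind forecast that the fluoro member would have the lower barrier holds: the barrier in electronic energy above the separated molecules at ωB97M-V/def2-TZVP//B3LYP-D3(BJ)/def2-SVP in the gas phase for the pentafluorophenyl member, 22.7 kcal/mol, is higher than that for the fluoro member, 20.9 kcal/mol. On the size of the difference, the blind forecast of 1.5 kcal/mol for the gap by which the fluoro member would lie below the other, both barriers taken in electronic energy above the separated molecules at ωB97M-V/def2-TZVP//B3LYP-D3(BJ)/def2-SVP in the gas phase, came out 0.3 kcal/mol too small, which counts as a hit. Side by side, the barrier in electronic energy above the separated molecules at ωB97M-V/def2-TZVP//B3LYP-D3(BJ)/def2-SVP in the gas phase of the pentafluorophenyl member lies 1.8 kcal/mol above that of the fluoro member.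

Now go to the two transition states. By bond order is meant the Wiberg bond order in the IAO basis, at B3LYP-D3(BJ)/def2-SVP. Which bond do you ask about? The varied group stands nearest to C7. The bond to look at is C6-C7, and then C1-O9. At the transition state of the pentafluorophenyl member, C6-C7 is further along than C1-O9, and at the transition state of the fluoro member, C1-O9 is less advanced than C6-C7. Across the pair, the two members are about the same in the C6-C7 distance, the C1-O9 distance, the share of its change in bond order that C6-C7 has made and the share of its change in bond order that C1-O9 has made, all at the transition state.

Where on the path do these structures sit? The transition state is central in both members.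

And where does the step end? The reaction energy in electronic energy between the separate, relaxed molecules of the two sides at ωB97M-V/def2-TZVP//B3LYP-D3(BJ)/def2-SVP in the gas phase for the pentafluorophenyl member, -5.8 kcal/mol, is higher than that for the fluoro member, -7.5 kcal/mol.

Finally, take the barriers at the geometry's own level: the barrier in electronic energy above the separated molecules at B3LYP-D3(BJ)/def2-SVP in the gas phase for the fluoro member, 18.1 kcal/mol, is lower than that for the pentafluorophenyl member, 19.9 kcal/mol.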